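In `C[C:8]#[N+:7][N-:5]/[C:3](C)=[N:1]/c1cccnc1>>C[c:8]1[n:7][n:5][c:3](C)[n:1]1-c1cccnc1`, the bond to be made is C8-N1, and no bond is drawn as broken. As drawn, from left to right, this step is a ring closure of an N-imidoyl nitrile imine to a 4H-1,2,4-triazole.

The reactant is an open chain of five heavy atoms, C8, N7, N5, C3 and N1, with a formal positive charge on N7 and a formal negative charge on N5. C8 carries a methyl group and is triply bonded to N7. C3 carries the other methyl group, is singly bonded to N5 and is doubly bonded to N1. N1 carries a pyridine ring, attached through a ring carbon with one carbon between it and the ring nitrogen. As drawn, the C3-N1 double bond has N5 and this pyridine ring on opposite sides. The new C8-N1 bond joins the two ends of the chain, and the product has a ring of five atoms, uncharged in the drawing. In that ring, C8-N7 is a double bond, N5-C3 rises to a double bond and C3-N1 drops to a single bond. N1 has three single bonds, to C8, to C3 and to the pyridine ring.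

A solvent model enters by single points alone, on the geometries optimised in the gas phase; barriers are heights above the reactant at its lowest located minimum; all barriers rest on electronic energies from B3LYP-D3(BJ)/def2-SVP. In the gas phase this step's barrier is 5.3 kcal/mol; in a conductor-like polarizable continuum model of acetonitrile it is 6.2 kcal/mol, a shift of +0.9 kcal/mol with the change of medium. In the class as counted, 44 steps, eight of ten shifts lie from +0.3 kcal/mol to +1.4 kcal/mol, around a median of +0.9 kcal/mol; this step, itself counted, lies within that span. Turning to a further step of this class, the class's rule gives that step's barrier in the conductor-like model of acetonitrile as the one in the gas phase plus 0.9 kcal/mol, plus or minus 0.6 kcal/mol, the farthest that the span runs from its median; the margin takes up the spread of the shift: how near a continuum model comes to a real solvent is another matter; at 0.6 kcal/mol the margin is over half of the median's 0.9 kcal/mol: the rule says which way the barrier shifts rather than how far. For the step at hand, 5.3 kcal/mol plus 0.9 kcal/mol gives 6.2 kcal/mol, the very value computed in the conductor-like model of acetonitrile, to the tenth; the barrier in the gas phase, left as it is, lies 0.9 kcal/mol from the value computed in the conductor-like model of acetonitrile.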